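`C/[CH:4]=[CH:5]/O.C=[C:2](C)[C:6](C)=O`

Four atoms, C2, C4, C5 and C6, make up the ring in which the bonds change at the saddle point of `C/[CH:4]=[CH:5]/O.C=[C:2](C)[C:6](C)=O>>C=[C:2](C)[C@@H:5](O)[C@H:4](C)[C:6](C)=O`.

What do the drawn structures say about these atoms? In the first reactant, C4 carries a methyl group, C5 carries the hydroxyl group, and a double bond joins them. In the second reactant, C2 carries a methyl group and a methylene end, C6 carries a methyl group and the carbonyl oxygen, and a single bond joins them.

Which bonds have to change on the way to the product? C6-C4 forms and C2-C5 forms, so two new carbon-carbon bonds appear. C6-C2 breaks. C5-C4 drops to a single bond. The chain of the product runs from C2 through C5 and C4 to C6, so the two atoms of the former double bond end up between C2 and C6. The methylene end on C2 and the carbonyl group on C6 stand on both sides as drawn.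

Where do the geometries come from? The saddle point and the minima on both sides were optimised at B3LYP-D3(BJ)/def2-SVP, and each of the three other levels here is a single point on those geometries.

How high is the barrier at the level of the geometry itself? Unless something else is named, an energy here is an electronic energy at B3LYP-D3(BJ)/def2-SVP in the gas phase, and a barrier is counted from the separated molecules. The calculation gives a barrier of 55.4 kcal/mol in electronic energy above the separated molecules at B3LYP-D3(BJ)/def2-SVP in the gas phase.

What does B3LYP/def2-SVP give, with the basis set of the geometry's own level? On those geometries the step has a barrier of 64.6 kcal/mol in electronic energy above the separated molecules at B3LYP/def2-SVP//B3LYP-D3(BJ)/def2-SVP in the gas phase. Going from B3LYP-D3(BJ)/def2-SVP to B3LYP/def2-SVP//B3LYP-D3(BJ)/def2-SVP, in electronic energy in the gas phase, raises the barrier, counted from the separated molecules, by 9.1 kcal/mol.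

What does M06-2X/def2-TZVP give, with another functional and another basis set? Here the step carries a barrier of 60.7 kcal/mol in electronic energy above the separated molecules at M06-2X/def2-TZVP//B3LYP-D3(BJ)/def2-SVP in the gas phase. Going from B3LYP-D3(BJ)/def2-SVP to M06-2X/def2-TZVP//B3LYP-D3(BJ)/def2-SVP, in electronic energy in the gas phase, raises the barrier, counted from the separated molecules, by 5.2 kcal/mol.

And ωB97M-V/def2-TZVP, with the basis set of the previous level and another functional? The step now has a barrier of 60.6 kcal/mol in electronic energy above the separated molecules at ωB97M-V/def2-TZVP//B3LYP-D3(BJ)/def2-SVP in the gas phase. Going from B3LYP-D3(BJ)/def2-SVP to ωB97M-V/def2-TZVP//B3LYP-D3(BJ)/def2-SVP, in electronic energy in the gas phase, raises the barrier, counted from the separated molecules, by 5.2 kcal/mol.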